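I start with the drawing: `C1CCC[NH+:3]1[C@]([O-:9])(c1c(CCC2CCCCC2)cccc1O)OCC(F)(F)F.c1[nH:1][c:2](=[O:5])ccc1>>C1CC[N:3](C1)[C@](OCC(F)(F)F)([OH:9])c1c(CCC2CCCCC2)cccc1O.[c:2]1([OH:5])cccc[n:1]1`. The forecaster thought first of the two charged ends of the substrate. It reasoned that the gas phase should strongly disfavour that separation of charge. Removing it should release a great deal of energy.

I read the drawing for myself and commit to it. In the substrate N3 carries H3 and a positive charge, and O9 carries a negative charge. In the pyridone N1 carries H1, and C2 is double-bonded to O5. Across the reaction O9-H1 and H3-O5 form, while N3-H3 and N1-H1 break. O5-C2 becomes a single bond. What happens here is a proton relay by way of 2-pyridone which converts a zwitterionic tetrahedral adduct into the neutral one.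

Back to the forecaster and the height of the barrier. The forecaster judged the oxyanion at O9 to be very basic despite some relief from the trifluoroethoxy group and the nearby phenol hydroxyl. The forecaster thought the proton on N3 quite acidic because N3 stands on a carbon bearing two oxygens. Both halves of the transfer should then be driven forward. The forecaster assumed that the pyridone would span both sites and need little reorganisation. The main cost should be tightening the cyclic arrangement and moving two light atoms. The forecaster concluded that this cost alone should make up the barrier.

Then the shape of the saddle point. The forecaster pictured a concerted but asynchronous transfer. It reasoned that O9 should pull hard on H1 in the reactants. H1 should therefore run ahead of H3. The pyridone should then begin to resemble its anion. O5 should then be basic enough to pull H3 from N3. The forecaster expected H1 to lie past the midpoint between N1 and O9, closer to O9. It expected N1-H1 to be clearly stretched and O9-H1 to be only slightly longer than a normal bond of that kind. The forecaster concluded with one length for each of these two bonds.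

Now the calculation. OrbMol v2 (a neural network potential) supplied the coordinates and energies. Barriers count from the reactant-side minimum, in gas-phase electronic energy; at the reactant end the molecules form a single complex.

I take the barrier first. The step has a barrier that comes to 4.5 kcal/mol. The blind forecast of 3.0 kcal/mol for the barrier proved 1.5 kcal/mol too low. For the whole reaction I note a reaction energy that comes to -1.0 kcal/mol from one end of the path to the other, with the products together as one complex. At this level, from complex to complex, the step releases less energy than the forecaster expected. Only one starting conformer and arrangement of the partners was followed.

Now H3. I read N3-H3 at 1.04 Å at the start of the path, and beside it N3-H3 at 1.09 Å in the transition state. Its bond to O5 shows H3-O5 measuring 1.52 Å in the transition state, and beside it H3-O5 at 1.00 Å at the end of the path.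

I want the bonds in a second measure too. The Wiberg bond orders are those of GFN2-xTB. For H3 I read an N3-H3 bond order of 0.72 in the transition structure and an H3-O5 bond order of 0.17. On the pyridone I read an O5-C2 bond order of 1.38. For H1 I read an N1-H1 bond order of 0.37 and an O9-H1 bond order of 0.50.

Now the lengths around H1, beginning on the pyridone. I note N1-H1 at 1.05 Å at the path's start, and beside it N1-H1 at 1.34 Å at the saddle point. The forecast of 1.35 Å for N1-H1 ended up 0.01 Å too long.

O9 is the last atom to check. I note O9-H1 of length 0.99 Å at the product end, and beside it O9-H1 at 1.15 Å in the transition state. The guess of 1.13 Å for O9-H1 turned out 0.02 Å too short. The potential approximates ωB97M-V with def2-TZVPD. A shift fitted to DFT on like steps lowered the energy of the saddle point by three tenths of a kcal/mol. Electronic energies include no zero-point energy, and a hydrogen moves in this step.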